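Question: how does the unsaturated lactone `O=C(C(F)(F)F)[C@H:8]1[CH:2]=[CH:4][CH2:6][C:3](=O)[O:9]1` give up carbon dioxide, where on the path does its transition state lie, and how high is the barrier?

The reactant is a six-membered ring. Going round it, O9 is bonded to C8, C8 to C2, C2 is doubly bonded to C4, C4 is joined to the methylene carbon C6, C6 to the lactone carbonyl carbon C3, and C3 closes the ring back to O9. C8 carries a hydrogen and, outside the ring, a ketone carbonyl that bears the trifluoromethyl group. C3 carries the carbonyl oxygen of the lactone. The products are `O=[C:3]=[O:9]` and the dienone `[CH2:6]=[CH:4]/[CH:2]=[CH:8]/C(=O)C(F)(F)F`. Two ring bonds must go: C6-C3 breaks and C8-O9 breaks. Each of them stands next to the ring double bond. In the drawn products C6-C4 rises to a double bond, C2-C8 rises to a double bond, C4-C2 drops to a single bond, and O9-C3 rises to a double bond inside the departing carbon dioxide. In the transition state, the ketone carbonyl is s-cis to the forming C2-C8 double bond.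

From the structures alone, the forecaster reasoned that six electrons shift round the ring in a pericyclic fragmentation. It reasoned that both breaking bonds are allylic and open into conjugation, so the path should pass through one transition state with no intermediate. The two cleavages were not expected to keep pace. The forecaster argued that C8 bears the trifluoromethyl ketone, which could take up developing negative character there, so C8-O9 should lengthen ahead of C6-C3; that polarity is probably mistaken, since a breaking C-O bond usually leaves negative character on the oxygen and positive character on the carbon. The forecaster judged that bond breaking and the gain in conjugation balance, so the transition state should stand in the middle of the bond changes. For the height, the forecaster thought that a neutral lactone of this kind would fragment over a considerable barrier, and it thought that the ketone would trim the value somewhat.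

Now the computed path, from the reactant end. Two conventions come first: what follows is electronic energy at B3LYP-D3(BJ)/def2-SVP in the gas phase wherever nothing else is named, with each barrier counted from the minimum at the reactant end of the path, and by bond order is meant the Wiberg bond order in the IAO basis, by charge the IAO charge. The things to look at near the start are the two ring bonds that are to break: at 4% of the stretch of the path in which the bonds change the electronic energy at B3LYP-D3(BJ)/def2-SVP in the gas phase is 15.4 kcal/mol above the minimum at the reactant end of the path, with C6-C3 at 1.52 Å (bond order 0.95), C8-O9 at 1.62 Å (0.84). What to look at next is the top of the profile. The transition state lies at 51% of the stretch of the path in which the bonds change. The same two bonds are inspected there: at 51% of the stretch of the path in which the bonds change the electronic energy at B3LYP-D3(BJ)/def2-SVP in the gas phase is 39.3 kcal/mol above the minimum at the reactant end of the path, with C6-C3 at 1.75 Å (bond order 0.64), C8-O9 at 2.13 Å (0.31).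

Do the two bonds go at once or in turn? Concerning the sequence, the blind forecast that C8-O9 would change before C6-C3 along the path holds: along the path C6-C3 lags behind C8-O9. The forecast that the path would run in one stage holds: the path has a single stage. On the place of the saddle point among the bond changes, the forecast that the transition state would be central holds: judged by how far the bond changes have come, the transition state is central.

How high is the climb? The path's own profile yields a 39.3 kcal/mol barrier in electronic energy above the minimum at the reactant end of the path at B3LYP-D3(BJ)/def2-SVP in the gas phase. A single-point energy on the same geometries gives a 46.4 kcal/mol barrier in electronic energy above the minimum at the reactant end of the path at ωB97M-V/def2-TZVP//B3LYP-D3(BJ)/def2-SVP in the gas phase. As to the height, the blind forecast of 31.0 kcal/mol for the barrier in electronic energy above the minimum at the reactant end of the path at B3LYP-D3(BJ)/def2-SVP in the gas phase lies 8.3 kcal/mol under the calculated value.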